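`FC(F)(F)[C:7]#[N+:6][N-:2]c1ccccc1.c1coc([CH:1]=[O:3])n1`

Five atoms make the ring in which the bonds change: C7, N6, N2, C1 and O3. All of them stand in the reaction as drawn: `FC(F)(F)[C:7]#[N+:6][N-:2]c1ccccc1.c1coc([CH:1]=[O:3])n1>>FC(F)(F)[C:7]1=[N:6][N:2](c2ccccc2)[C@H:1](c2ncco2)[O:3]1`. As drawn, from left to right, this step is a 1,3-dipolar cycloaddition of a nitrile imine to a carbonyl group.

Reading the left side. C7 carries the trifluoromethyl group and is drawn with a triple bond to N6. N6 bears the formal plus charge and is joined to N2. N2 bears the formal minus charge and carries the phenyl ring. In the other partner, C1 is the aldehyde carbon: it holds one hydrogen, sits on the oxazole ring and is drawn with a double bond to O3.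

Reading the right side. Two bonds form, C7-O3 and N2-C1, and they close the ring. O3 now bridges C1 and C7, and N2 bridges N6 and C1. The phenyl ring stays on N2, the oxazole ring on C1, the trifluoromethyl group on C7. O3-C1 drops to a single bond. C7-N6 is drawn double on this side. N6-N2 is drawn single on both sides, and both formal charges are gone.

Still open for these notes: where the transition state lies, how high it stands, and how far the bond changes have come there. Two conventions to pin down for later reading. By bond order is meant the Wiberg bond order in the IAO basis. Also, what follows is electronic energy at B3LYP-D3(BJ)/def2-SVP in the gas phase, with each barrier counted from the complex of the two partners, wherever nothing else is named.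

The pair to watch along the path is C7-O3 and N2-C1. 1% of the way along the stretch of the path in which the bonds change, the electronic energy at B3LYP-D3(BJ)/def2-SVP in the gas phase lies 5.2 kcal/mol above the complex of the two partners; C7-O3 measures 2.50 Å (bond order 0.05), N2-C1 measures 2.61 Å (0.07).

Where does the transition state lie? 39% of the stretch of the path in which the bonds change lies before the transition state.

How high does it stand? The calculation puts it at a 9.4 kcal/mol barrier in electronic energy above the complex of the two partners at B3LYP-D3(BJ)/def2-SVP in the gas phase. Single points on the same geometry give an 11.4 kcal/mol barrier in electronic energy above the complex of the two partners at ωB97M-V/def2-TZVP//B3LYP-D3(BJ)/def2-SVP in the gas phase.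

How far have the bond changes come at that saddle point? Judged by how far the bond changes have come at the transition state, 25% on average (under 40% early, over 60% late), the transition state is early; the per cent of the stretch says where it lies on the way, which is another measure. The path runs in one stage.

Now C7-O3 and N2-C1 once more, at the closing point of the stretch. 99% of the way along the stretch of the path in which the bonds change, the electronic energy at B3LYP-D3(BJ)/def2-SVP in the gas phase lies 30.8 kcal/mol below the complex of the two partners; C7-O3 measures 1.38 Å (bond order 1.01), N2-C1 measures 1.59 Å (0.88).

From the point at 99% of that stretch the energy has 11.4 kcal/mol yet to fall to the minimum at the product end of the path. The step comes out with a -42.2 kcal/mol reaction energy in electronic energy between the minima at the two ends of the path at B3LYP-D3(BJ)/def2-SVP in the gas phase.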